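`C[C:9]1=[C:1](C)[C@H:8](F)[C:3]1=O`

How does this ring open, and how high is the barrier on the way?

The bonds to name are C3-C8, C3-C9, C1-C8 and C9-C1, and they all belong to this reaction: `C[C:9]1=[C:1](C)[C@H:8](F)[C:3]1=O>>C[C:9](/[C:1](C)=[CH:8]\F)=[C:3]=O`. The step drawn here, read from left to right, is an electrocyclic ring opening of a cyclobutenone to a vinylketene.

Start with the reactant, a ring of four carbons. Going round it, you meet C9, C1, C8 and C3, and C3 is joined back to C9. C9 and C1 share the ring's carbon-carbon double bond, and each of them carries a methyl group. C8 is the one saturated ring carbon: it is a stereocentre, and it bears a fluorine and a hydrogen. C3 is the carbonyl carbon, with its oxygen doubly bonded to it, and it stands between C8 and C9.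

Now take the changes one at a time. One bond breaks: C3-C8, the ring bond between the carbonyl carbon and the carbon that bears fluorine. That opens the ring. No bond forms between atoms that were apart in the reactant, and the other three changes are changes of order between atoms that are already joined. C9-C1 drops to a single bond. C3-C9 rises to a double bond, and C3 now bears two double bonds, one to C9 and one to its oxygen: this is the ketene end. C1-C8 rises to a double bond, and C8, now no stereocentre, bears its fluorine and hydrogen at the vinyl end, with the fluorine drawn cis to C9 across that bond. Nothing enters or leaves, and the product is an isomer of the reactant.

Both barriers count from the reactant at its lowest located minimum, at B3LYP-D3(BJ)/def2-SVP in the gas phase, with geometries and harmonic frequencies of that level; in this class one molecule passes through the saddle point. Added here is the change in zero-point energy, the energy that a molecule's vibrations keep even at absolute zero. 36.7 kcal/mol in electronic energy, 34.9 kcal/mol with zero-point energy: a correction of -1.8 kcal/mol. 606 reactions of the class are counted: their median correction is -1.7 kcal/mol, and four of five run from -1.9 kcal/mol to -1.5 kcal/mol. Taking 1.7 kcal/mol off the electronic barrier of each of these reactions gave the one with zero-point energy to within 0.2 kcal/mol in at least four cases in five: the margin to keep. For this reaction the median correction gives 35.0 kcal/mol, the computed barrier 34.9 kcal/mol: a gap of 0.1 kcal/mol, inside the margin.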